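From `C[N:2]=[C:4]=Nc1cccnc1.[O:7]=[CH:3][OH:6]>>C[NH:2]/[C:4](=N/c1cccnc1)[O:7][CH:3]=[O:6]`, the bonds to be made are N2-H6 and C4-O7, and the one to be broken is O6-H6. As drawn, from left to right, this step is an addition of a carboxylic acid to a carbodiimide over a ring of six, giving the O-acylisourea. On the left stands the carbodiimide `C[N:2]=[C:4]=Nc1cccnc1`, with C4 as its central carbon, doubly bonded to N2 and to a second nitrogen. N2 carries a methyl group. The second nitrogen carries a pyridine ring, attached at a ring carbon with a single carbon between that point and the ring nitrogen. Its partner is formic acid, `[O:7]=[CH:3][OH:6]`: C3 carries one hydrogen, a double bond to O7 and a single bond to O6, and O6 holds H6. On the right stands one molecule, `C[NH:2]/[C:4](=N/c1cccnc1)[O:7][CH:3]=[O:6]`. H6 passes from O6 to N2, and the new N-H bond gives N2 three neighbours: the methyl carbon, H6 and C4. N2-C4 drops to a single bond. O7, the carbonyl oxygen of the acid, now links C4 to C3. O7-C3 drops to a single bond, and C3-O6 rises to a double bond, which makes C3 and O6 a formyl group on O7. C4 ends up bonded to N2, to O7 and, through a double bond, to the nitrogen bearing the pyridine ring. The two levels differ in how the energy is computed, not in the structures: the geometries are those of B3LYP-D3(BJ)/def2-SVP; a reaction energy is the difference between the separate, relaxed molecules of the two sides; electronic energies in the gas phase are used throughout. From B3LYP-D3(BJ)/def2-SVP to ωB97M-V/def2-TZVP this step's reaction energy goes from -20.8 kcal/mol to -18.9 kcal/mol; the shift is +1.9 kcal/mol. For this class (71 counted steps), the median shift is +2.2 kcal/mol, with eight of ten between +1.9 kcal/mol and +3.1 kcal/mol; not among those counted, this step lies at the lower end of that span. With a further step of this class in hand, add 2.2 kcal/mol to the value at B3LYP-D3(BJ)/def2-SVP, and the result estimates that step's reaction energy at ωB97M-V/def2-TZVP; 0.9 kcal/mol is the margin, that span's farthest reach from its median; the margin is on the shift between the two levels alone, not on how accurate either level is. For this step the rule yields -20.8 kcal/mol plus 2.2 kcal/mol, that is -18.6 kcal/mol, where ωB97M-V/def2-TZVP gives -18.9 kcal/mol; the two values lie 0.3 kcal/mol apart, inside the margin; the rule aside, 1.9 kcal/mol separates the value at B3LYP-D3(BJ)/def2-SVP from the value at ωB97M-V/def2-TZVP.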